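The ring in `COC(=O)[C:3]1=[C:1](c2cccc(Cl)c2)[CH2:8][S:4](=O)(=O)[CH2:5]1` has five atoms: S4, C5, C3, C1 and C8. S4 carries two oxygens and is bonded to the methylene carbons C5 and C8. C3 and C1 are joined by the ring's double bond, and each bears a substituent: the ester group sits on C3, next to C5, and the chlorophenyl group sits on C1, next to C8.

The step under discussion is `COC(=O)[C:3]1=[C:1](c2cccc(Cl)c2)[CH2:8][S:4](=O)(=O)[CH2:5]1>>COC(=O)[C:3]([C:1](c1cccc(Cl)c1)=[CH2:8])=[CH2:5].O=[S:4]=O`. The step drawn here, read from left to right, is a cheletropic loss of sulfur dioxide from a 3-sulfolene to a diene. The drawn structures fix what must change. C8-S4 breaks and C5-S4 breaks; C8-C1 rises to a double bond and C3-C5 rises to a double bond; C1-C3 drops to a single bond. The sulfur departs with its two oxygens, and the open chain remains with the ester and chlorophenyl groups on its two central carbons.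

The saddle point and the minima on both sides were optimised at B3LYP-D3(BJ)/def2-SVP. The levels M06-2X/6-31G(d) and M06-2X/def2-TZVP are single points on those geometries. What does each of these levels do to the barrier of this step? How high is that barrier at each of the three levels? And what energy separates the two sides?

What follows is electronic energy at B3LYP-D3(BJ)/def2-SVP in the gas phase wherever nothing else is named, with each barrier counted from the reactant at its lowest located minimum. Taking the single points in turn, in electronic energy in the gas phase, the change from B3LYP-D3(BJ)/def2-SVP to M06-2X/6-31G(d)//B3LYP-D3(BJ)/def2-SVP raises the barrier, counted from the reactant at its lowest located minimum, by 10.3 kcal/mol. For the remaining level, in electronic energy in the gas phase, the change from B3LYP-D3(BJ)/def2-SVP to M06-2X/def2-TZVP//B3LYP-D3(BJ)/def2-SVP raises the barrier, counted from the reactant at its lowest located minimum, by 12.2 kcal/mol. As for the barriers themselves, on the geometries optimised at B3LYP-D3(BJ)/def2-SVP, the saddle point's and those of the minima on both sides, the barrier in electronic energy above the reactant at its lowest located minimum in the gas phase comes to 19.8 kcal/mol at B3LYP-D3(BJ)/def2-SVP, 30.0 kcal/mol at M06-2X/6-31G(d) and 32.0 kcal/mol at M06-2X/def2-TZVP.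

Now the two sides of the step, with `COC(=O)C1=C(c2cccc(Cl)c2)CS(=O)(=O)C1` on the left and `C=C(C(=C)c1cccc(Cl)c1)C(=O)OC` and `O=S=O` on the right. For this change the calculation gives a reaction energy of 8.6 kcal/mol in electronic energy between the separate, relaxed molecules of the two sides at B3LYP-D3(BJ)/def2-SVP in the gas phase. Next comes a reaction energy of 15.1 kcal/mol in electronic energy between the separate, relaxed molecules of the two sides at M06-2X/6-31G(d)//B3LYP-D3(BJ)/def2-SVP in the gas phase. The third value is a reaction energy of 16.6 kcal/mol in electronic energy between the separate, relaxed molecules of the two sides at M06-2X/def2-TZVP//B3LYP-D3(BJ)/def2-SVP in the gas phase.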